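Let us put the step on the board: `CC(=O)c1ccc([C:8]2=[CH:4][C@H:7]3O[C@@H:6]2[CH:1]=[CH:3]3)cc1>>CC(=O)c1ccc(-[c:8]2[cH:4][cH:7]o[cH:6]2)cc1.[CH:3]#[CH:1]`. Nothing is made between atoms that were apart, and two bonds have to break, C7-C3 and C6-C1. The aryl group with its acetyl substituent stands on C8, and the oxygen bridges C7 and C6. As those two bonds go, C1-C3 rises to a triple bond. Reading the furan in its drawn alternating form, C7-C4 and C8-C6 rise to double bonds, and C4-C8 drops to a single bond. The ring through the oxygen stays and ends as `CC(=O)c1ccc(-c2ccoc2)cc1`, while C1 and C3 leave as `C#C`. As drawn, from left to right, this step is a retro-Diels-Alder loss of an alkyne from a 7-oxanorbornadiene to a furan.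

How high is the saddle point of this change? And when one of us says "the barrier", which number do we mean, in which kind of energy, and from which method? We need a common footing before we write anything down. Barriers are counted from the reactant at its lowest located minimum; unless something else is named they are given in electronic energy, in the gas phase, at ωB97M-V/def2-TZVP//B3LYP-D3(BJ)/def2-SVP. On that footing the calculation gives a barrier of 41.6 kcal/mol in electronic energy above the reactant at its lowest located minimum at ωB97M-V/def2-TZVP//B3LYP-D3(BJ)/def2-SVP in the gas phase.

Now we walk along the kinds of energy, one at a time, at the same saddle point. With the vibrations' ground state included, we have a barrier of 38.3 kcal/mol in electronic energy with zero-point energy above the reactant at its lowest located minimum at ωB97M-V/def2-TZVP//B3LYP-D3(BJ)/def2-SVP in the gas phase. Moving on to enthalpy, the board gets a barrier of 39.0 kcal/mol in enthalpy above the reactant at its lowest located minimum at ωB97M-V/def2-TZVP//B3LYP-D3(BJ)/def2-SVP in the gas phase. The next entry is a barrier of 37.8 kcal/mol in free energy (harmonic, 1 atm) above the reactant at its lowest located minimum at ωB97M-V/def2-TZVP//B3LYP-D3(BJ)/def2-SVP in the gas phase. Soft vibrations get a separate treatment in the next entry. The treatment of low modes after Grimme places each vibration's entropy between that of a harmonic oscillator and that of a free rotor, the closer to the rotor the softer the vibration, while zero-point energy and enthalpy stay harmonic. With it, we write down a barrier of 37.8 kcal/mol in free energy (low modes after Grimme, 1 atm) above the reactant at its lowest located minimum at ωB97M-V/def2-TZVP//B3LYP-D3(BJ)/def2-SVP in the gas phase. Then we change the standard state, and the calculation has a barrier of 37.8 kcal/mol in free energy (harmonic, 1 M) above the reactant at its lowest located minimum at ωB97M-V/def2-TZVP//B3LYP-D3(BJ)/def2-SVP in the gas phase. Both changes at once give a barrier of 37.8 kcal/mol in free energy (low modes after Grimme, 1 M) above the reactant at its lowest located minimum at ωB97M-V/def2-TZVP//B3LYP-D3(BJ)/def2-SVP in the gas phase.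

Next we hold the structures fixed and change the method alone. Keeping the structures of the saddle point and of the minima on both sides as B3LYP-D3(BJ)/def2-SVP gave them, the barrier in electronic energy above the reactant at its lowest located minimum in the gas phase is 36.9 kcal/mol at B3LYP-D3(BJ)/def2-SVP, 38.9 kcal/mol at B3LYP-D3(BJ)/6-31G(d), 41.3 kcal/mol at PBE0-D3(BJ)/def2-TZVP, 42.6 kcal/mol at ωB97X-D/6-311+G(d,p) and 41.6 kcal/mol at ωB97M-V/def2-TZVP. We can take that row entry by entry. Set against B3LYP-D3(BJ)/def2-SVP, B3LYP-D3(BJ)/6-31G(d)//B3LYP-D3(BJ)/def2-SVP raises the barrier, counted from the reactant at its lowest located minimum, by 2.0 kcal/mol, both in electronic energy in the gas phase. Then the next functional: set against B3LYP-D3(BJ)/def2-SVP, PBE0-D3(BJ)/def2-TZVP//B3LYP-D3(BJ)/def2-SVP raises the barrier, counted from the reactant at its lowest located minimum, by 4.4 kcal/mol, both in electronic energy in the gas phase. And the remaining one: set against B3LYP-D3(BJ)/def2-SVP, ωB97X-D/6-311+G(d,p)//B3LYP-D3(BJ)/def2-SVP raises the barrier, counted from the reactant at its lowest located minimum, by 5.7 kcal/mol, both in electronic energy in the gas phase.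

Where does the step lead? The path has an 11.4 kcal/mol reaction energy in electronic energy between the minima at the two ends of the path at B3LYP-D3(BJ)/def2-SVP in the gas phase. It also has a 13.2 kcal/mol reaction energy in electronic energy between the minima at the two ends of the path at ωB97M-V/def2-TZVP//B3LYP-D3(BJ)/def2-SVP in the gas phase.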